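For the step `[nH]1c(c(/[CH:7]=[CH:9]/C(N[C@@H](CO)CSCCC)=O)c(C)[nH]c1=O)=O.[cH:2]1[cH:6][cH:8]o[cH:5]1>>[C@@H](CO)(NC(=O)[C@@H:9]1[C@H:7]([C@@H:8]2O[C@H:5]1[CH:2]=[CH:6]2)c1c(=O)[nH]c(=O)[nH]c1C)CSCCC`, how high is the barrier and how long are the new bonds C7-C8 and C9-C5 at the saddle point?

The forecaster thought that the furan would act as the four-carbon diene and that the alkene C9-C7 would be the two-carbon partner. Both new bonds should form in one step, and the forecaster expected them to be of unequal length. The forecaster saw the drawings, the changing bonds, the method and what was asked, but no number.

The forecaster reasoned that the alkene would be only moderately activated. The amide carbonyl on C9 should be a weak acceptor because its nitrogen would donate into it. The forecaster reasoned that the ring on C7 would be no clean acceptor either. Its attached carbon should be the electron-rich end of an enamine-like unit, and the forecaster allowed that the neighbouring ring carbonyl would withdraw somewhat. The forecaster judged that this push-pull pattern would make C7 the more electrophilic end of the alkene. C8 of the furan should therefore bond to C7 ahead of the other pair, and the forecaster expected charge to build up toward C9 and the amide. The forecaster argued that the large ring on C7 would limit this difference, with its flanking methyl group and carbonyl. C7-C8 should therefore be the shorter of the two new bonds at the saddle point, and C9-C5 should be the longer one.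

For the barrier, the forecaster reasoned that furan would be a poor diene, since reaction would cost it the stabilisation of its ring. A substituent on each alkene carbon should raise the barrier further. The forecaster argued that an electronic energy would leave out entropy and would include dispersion contact between the furan and the polar ring and amide, and that this would lower the value.

As drawn, the step is a Diels-Alder reaction. The source of both geometries and energies is OrbMol v2, which is a neural network potential. The potential was trained to match ωB97M-V/def2-TZVPD. Geometries and energies both include a correction from a small network trained on like steps at the potential's target DFT level. The measure is gas-phase electronic energy, from the separate molecules.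

Comparing the two sides of the equation, the computation returns a -7.3 kcal/mol reaction energy between the isolated, relaxed molecules of the two sides. For the transition state it finds an activation barrier of 21.8 kcal/mol. The blind guess of 20.0 kcal/mol for the barrier proved 1.8 kcal/mol too low. One initial conformer stands behind the barrier.

Now the bonds. Charges and Wiberg bond orders come from GFN2-xTB. The optimised saddle point carries a C7-C8 bond order of 0.40 at the transition state and a C9-C5 bond order of 0.36. The alkene bond of the substrate stands at a C9-C7 bond order of 1.37. Within the furan ring the computed values are a C8-C6 bond order of 1.28, a C6-C2 bond order of 1.57 and a C2-C5 bond order of 1.29.

What about the lengths? In the product the two new bonds measure a C7-C8 distance of 1.57 Å at the product end and a C9-C5 distance of 1.58 Å at the path's product end. Next comes a C7-C8 distance of 2.06 Å in the transition structure. The guess of 2.08 Å for C7-C8 came out 0.02 Å too long. The other new bond shows a C9-C5 separation of 2.12 Å at the saddle. The forecast of 2.32 Å for C9-C5 proved 0.20 Å too long. The carbonyl group on the alkene lies away from the diene (exo), and the other approach is not told here.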